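`C[C:9](=[CH2:1])[C:8](F)=[CH2:6].C/[N:7]=[CH:5]/C1OCCO1`

Which quantity at the transition state changes along with the barrier when only the group on C5 is swapped?

Start with what stays put. The diene is `[CH2:1]=[C:9](C)[C:8](=[CH2:6])F` in all six members: a chain of four carbons, C1, C9, C8 and C6, with a methyl on C9 and a fluorine on C8. Its partner is an imine whose nitrogen N7 bears a methyl and whose carbon C5 bears the group that varies. Written out for the 1,3-dioxolan-2-yl member, the reaction is `C[C:9](=[CH2:1])[C:8](F)=[CH2:6].C/[N:7]=[CH:5]/C1OCCO1>>C[C:9]1=[C:8](F)[CH2:6][N:7](C)[C@@H:5](C2OCCO2)[CH2:1]1`. Two bonds form, C1-C5 and C6-N7, and the reacting atoms make a ring of six atoms at the transition state. Note to self: C5 and N7 stay bonded to each other, and each takes one new bond, which is how the ring closes. As drawn, C9-C8 rises to a double bond. C1-C9 drops to a single bond, C8-C6 drops to a single bond, and C5-N7 drops to a single bond. The product ring, six atoms as drawn, holds one double bond, and that double bond carries the methyl and the fluorine.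

What differs sits on one atom. The varying group hangs directly on C5, a carbon that takes up a new bond, and in all six members it is joined there through a carbon. As drawn, the groups fall into two sets. In the first set C5 carries a saturated group: propyl in `CCC/[CH:5]=[N:7]/C`, cyclopropyl in `C/[N:7]=[CH:5]/C1CC1`, with its ring of three carbons, and 1,3-dioxolan-2-yl in `C/[N:7]=[CH:5]/C1OCCO1`, a ring of five atoms whose attached carbon stands between two oxygens. In the second set C5 carries an unsaturated ring: 3-furyl in `C/N=C/c1ccoc1`, five atoms with one oxygen, then 3-pyridyl in `C/N=C/c1cccnc1` and 4-pyridyl in `C/N=C/c1ccncc1`, six atoms with one nitrogen each. The two pyridyl groups differ in the place of the ring nitrogen alone: one carbon lies between it and the attached carbon in 3-pyridyl, and in 4-pyridyl it stands opposite the attached carbon.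

Open points: how high is each barrier, and what goes with it?

Energies first. The level is ωB97M-V/def2-TZVP//B3LYP-D3(BJ)/def2-SVP in the gas phase, the energies are given in electronic energy and a barrier is counted from the separated molecules, unless something else is named. Each member's transition state is the endo one; the exo paths are not compared here. Taking the members in pairs, the barrier in electronic energy above the separated molecules at ωB97M-V/def2-TZVP//B3LYP-D3(BJ)/def2-SVP in the gas phase for the cyclopropyl member, 30.2 kcal/mol, is higher than that for the 3-pyridyl member, 26.9 kcal/mol. The 1,3-dioxolan-2-yl member pairs with 4-pyridyl: the barrier in electronic energy above the separated molecules at ωB97M-V/def2-TZVP//B3LYP-D3(BJ)/def2-SVP in the gas phase for the 1,3-dioxolan-2-yl member, 26.4 kcal/mol, and that for the 4-pyridyl member, 26.2 kcal/mol, are about the same. The third pair is propyl and 3-furyl, where the barrier in electronic energy above the separated molecules at ωB97M-V/def2-TZVP//B3LYP-D3(BJ)/def2-SVP in the gas phase for the propyl member, 29.1 kcal/mol, is higher than that for the 3-furyl member, 27.8 kcal/mol. Across all six the calculation finds a range of 4.0 kcal/mol between the lowest and the highest value of the barrier in electronic energy above the separated molecules at ωB97M-V/def2-TZVP//B3LYP-D3(BJ)/def2-SVP in the gas phase in the series.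

Now geometry. C1-C5 ends on the atom that holds the varying group. Its length at the saddle point comes next. Going through the optimised structures, in rising order of the length of C1-C5 at the transition state: the 1,3-dioxolan-2-yl member, 2.11 Å; the propyl member, 2.16 Å, and the cyclopropyl member, 2.18 Å, about the same; the 3-pyridyl member, 2.24 Å, and the 4-pyridyl member, 2.24 Å, about the same; the 3-furyl member, 2.37 Å. Does the C1-C5 distance go along with the barrier here?

Among the six members, in six of the ten pairs that differ in both, the lower barrier in electronic energy above the separated molecules at ωB97M-V/def2-TZVP//B3LYP-D3(BJ)/def2-SVP in the gas phase goes with the longer C1-C5 distance at the transition state, in the other four with the shorter: the two do not go one way together; in one further pair the barrier differs though that distance does not.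

The other new bond ends on N7, the neighbour of C5. For this bond, in rising order of the length of C6-N7 at the transition state: the 3-furyl member, 1.90 Å; the 3-pyridyl member, 1.98 Å, and the 4-pyridyl member, 1.99 Å, about the same; the cyclopropyl member, 2.04 Å; the propyl member, 2.08 Å; the 1,3-dioxolan-2-yl member, 2.15 Å. Does the C6-N7 distance go along with the barrier here?

Among the six members, in six of the eleven pairs that differ in both, the lower barrier in electronic energy above the separated molecules at ωB97M-V/def2-TZVP//B3LYP-D3(BJ)/def2-SVP in the gas phase goes with the shorter C6-N7 distance at the transition state, in the other five with the longer: the two do not go one way together.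

Bond orders come next, and by bond order is meant the Wiberg bond order in the IAO basis, at B3LYP-D3(BJ)/def2-SVP. How evenly do the two new bonds change, member by member? The propyl member comes out with a synchronicity of 1.00 at the transition state of the propyl member, and at the transition state of the propyl member, C6-N7 and C1-C5 are about equally far along. Cyclopropyl has a synchronicity of 0.96 at the transition state of the cyclopropyl member, and C6-N7 and C1-C5 are about equally far along at the transition state of the cyclopropyl member. Turning to the furan ring, the 3-furyl case carries a synchronicity of 0.73 at the transition state of the 3-furyl member, and C6-N7 is further along than C1-C5 at the transition state of the 3-furyl member. The three others carry a synchronicity of 0.92 at the transition state of the 1,3-dioxolan-2-yl member, a synchronicity of 0.86 at the transition state of the 3-pyridyl member and a synchronicity of 0.87 at the transition state of the 4-pyridyl member.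

Where on the path does the saddle point stand? The transition state is central in all six members. The two forming bonds have made 40% of their change in bond order on average at the transition state of the 1,3-dioxolan-2-yl member, and the two forming bonds have made 43% of their change in bond order on average at the transition state of the 3-pyridyl member.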